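The diene `[CH2:5]=[CH:2]/[CH:7]=[CH:1]\Cl` carries a chlorine on C1, one end of its four-carbon chain C1, C7, C2, C5, while the other end, C5, is an unsubstituted methylene carbon. In the partner `O=C1C=CC(=O)[C:9](Br)=[CH:4]1` the reacting double bond joins C4, which bears a hydrogen, and C9, which bears the bromine. Each of these two carbons sits next to a carbonyl group of a six-membered ring that also holds a second, untouched double bond. Two bonds form, C5-C9 and C1-C4, so a new six-membered ring is fused onto the old one in `O=C1C=CC(=O)[C@:9]2(Br)[CH2:5][CH:2]=[CH:7][C@H:1](Cl)[C@H:4]12`. C5-C2, C7-C1 and C9-C4 each drop to a single bond, and C2-C7 rises to a double bond. The reacting atoms make a ring of six at the saddle point, and the approach treated is the exo one.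

The forecaster reasoned that the two carbonyl groups and the bromine should make the C4 and C9 double bond electron-poor, which would ease the addition. It thought that the chlorine on C1 would deactivate the diene weakly and that the bromine would stand in the way of C5. For the reaction energy the forecaster argued that two pi bonds would be traded for two sigma bonds, and that a bromine on a quaternary fusion carbon should take away some of the energy released.

A convention is needed at this point: unless something else is named, an energy here is an electronic energy at ωB97M-V/def2-TZVP on geometries from B3LYP-D3(BJ)/def2-SVP in the gas phase, and a barrier is counted from the separated molecules. For the climb to the saddle point the calculation gives a 24.4 kcal/mol barrier in electronic energy above the separated molecules at ωB97M-V/def2-TZVP//B3LYP-D3(BJ)/def2-SVP in the gas phase. On this height, the blind forecast of 16.0 kcal/mol for the barrier in electronic energy above the separated molecules at ωB97M-V/def2-TZVP//B3LYP-D3(BJ)/def2-SVP in the gas phase was 8.4 kcal/mol too low. Across the whole step the same treatment finds a reaction energy of -43.9 kcal/mol in electronic energy between the separate, relaxed molecules of the two sides at ωB97M-V/def2-TZVP//B3LYP-D3(BJ)/def2-SVP in the gas phase. The blind forecast of -28.0 kcal/mol for the reaction energy in electronic energy between the separate, relaxed molecules of the two sides at ωB97M-V/def2-TZVP//B3LYP-D3(BJ)/def2-SVP in the gas phase was 15.9 kcal/mol too high.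

The starting point of the count is the next setting to vary. The two partners form a complex on the way in, and from that minimum the saddle point stands at a 28.0 kcal/mol barrier in electronic energy above the complex of the two partners at ωB97M-V/def2-TZVP//B3LYP-D3(BJ)/def2-SVP in the gas phase.

The level of theory can be exchanged on fixed geometries, and then the barrier in electronic energy above the separated molecules in the gas phase, always with the saddle point and the minima on both sides as optimised at B3LYP-D3(BJ)/def2-SVP, comes to 17.2 kcal/mol at B3LYP-D3(BJ)/def2-SVP, 15.9 kcal/mol at PBE0-D3(BJ)/def2-SVP, 23.2 kcal/mol at ωB97X-D/def2-SVP and 24.4 kcal/mol at ωB97M-V/def2-TZVP. Against the level of the geometries themselves, in electronic energy in the gas phase, the change from B3LYP-D3(BJ)/def2-SVP to PBE0-D3(BJ)/def2-SVP//B3LYP-D3(BJ)/def2-SVP lowers the barrier, counted from the separated molecules, by 1.4 kcal/mol. For the range-separated functional in the same basis, in electronic energy in the gas phase, the change from B3LYP-D3(BJ)/def2-SVP to ωB97X-D/def2-SVP//B3LYP-D3(BJ)/def2-SVP raises the barrier, counted from the separated molecules, by 6.0 kcal/mol.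

The medium comes last. With the nonpolar continuum, going from the gas phase to the SMD (solvation model based on density) continuum model of toluene at B3LYP-D3(BJ)/def2-SVP, in electronic energy, moves the barrier, counted from the separated molecules, by 0.8 kcal/mol, which counts as about the same. With the polar one, going from the gas phase to the SMD (solvation model based on density) continuum model of acetonitrile at B3LYP-D3(BJ)/def2-SVP, in electronic energy, moves the barrier, counted from the separated molecules, by 0.1 kcal/mol, which counts as about the same.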